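`[C-:8](=[NH2+:6])[CH2:3][NH2:5].C=[CH:9][NH2:7]`

Question: for the exchange between `[NH2:5][CH2:3][C-:8]=[NH2+:6]` and `C=CN`, how high is the barrier, and how does the number differ from one level of theory to another when the structures are kept as they are?

Answer. C8-N7 and N5-C9 are the new bonds that form; N7-C9 and C3-N5 are the bonds that break. Read from the labelled reaction, `[C-:8](=[NH2+:6])[CH2:3][NH2:5].C=[CH:9][NH2:7]>>[C:8]([NH2:7])([NH2:6])=[CH2:3].C=[CH:9][NH2:5]`, this is a swap of amino groups. C8 carries a formal negative charge in `[C-:8](=[NH2+:6])[CH2:3][NH2:5]` and is double-bonded to the positively charged N6. It takes the amino nitrogen N7 away from the vinyl carbon C9 of `C=[CH:9][NH2:7]`. In return C9 receives N5, which leaves the methylene carbon C3. C8-N6 drops to a single bond, and C8-C3 rises to a double bond. The products are `[CH2:3]=[C:8]([NH2:7])[NH2:6]`, in which C8 bears two amino groups and no formal charges remain, and a second molecule of the enamine, `C=CN`, now with N5 on C9. At the saddle point, five of the six labelled atoms form a ring; one of the changing bonds lies outside that ring.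

Two things are open. How high is the barrier at the level that produced the structures? What do the other levels give on those same structures?

The convention comes ahead of any energy: the level is B3LYP-D3(BJ)/def2-SVP in the gas phase and the energies are given in electronic energy, unless something else is named; a barrier is counted from the separated molecules. All other levels are single points on the structures optimised there.

For the barriers, with the saddle point and the minima on both sides kept as optimised at B3LYP-D3(BJ)/def2-SVP, the barrier in electronic energy above the separated molecules in the gas phase comes to 52.4 kcal/mol at B3LYP-D3(BJ)/def2-SVP, 59.3 kcal/mol at B3LYP/def2-SVP, 53.4 kcal/mol at M06-2X/def2-TZVP and 54.7 kcal/mol at ωB97M-V/def2-TZVP.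

The reaction energies are a separate matter. The optimisation's own level yields a reaction energy in electronic energy between the separate, relaxed molecules of the two sides at B3LYP-D3(BJ)/def2-SVP in the gas phase that comes to -39.4 kcal/mol. With the dispersion term left out, the result is a reaction energy in electronic energy between the separate, relaxed molecules of the two sides at B3LYP/def2-SVP//B3LYP-D3(BJ)/def2-SVP in the gas phase that comes to -39.3 kcal/mol. The next level in the series gives a reaction energy in electronic energy between the separate, relaxed molecules of the two sides at M06-2X/def2-TZVP//B3LYP-D3(BJ)/def2-SVP in the gas phase that comes to -39.0 kcal/mol. The remaining one gives a reaction energy in electronic energy between the separate, relaxed molecules of the two sides at ωB97M-V/def2-TZVP//B3LYP-D3(BJ)/def2-SVP in the gas phase that comes to -37.3 kcal/mol.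

Now the shifts of the barrier, in the same order. For the dispersion term, at B3LYP-D3(BJ)/def2-SVP, in electronic energy, the D3(BJ) dispersion term lowers the barrier, counted from the separated molecules, by 6.9 kcal/mol. Next, set against B3LYP-D3(BJ)/def2-SVP, M06-2X/def2-TZVP//B3LYP-D3(BJ)/def2-SVP moves the barrier, counted from the separated molecules, by 1.0 kcal/mol, which counts as about the same, both in electronic energy in the gas phase. Finally, set against B3LYP-D3(BJ)/def2-SVP, ωB97M-V/def2-TZVP//B3LYP-D3(BJ)/def2-SVP raises the barrier, counted from the separated molecules, by 2.3 kcal/mol, both in electronic energy in the gas phase.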